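`CCOC(=O)[C:5](/[CH:8]=[CH:7]\[CH:6]=[CH:3]\C)=[C:2]=O`

An ethyl ester group sits on C5, next to the ketene carbon C2, and a methyl group sits on C3, at the other end of the chain: `CCOC(=O)[C:5](/[CH:8]=[CH:7]\[CH:6]=[CH:3]\C)=[C:2]=O>>CCOC(=O)[C:5]1=[CH:8][CH:7]=[CH:6][C@@H:3](C)[C:2]1=O`. The step drawn here, read from left to right, is a six-electron ring closure of a dienylketene to a cyclohexa-2,4-dienone. The left side, `C/[CH:3]=[CH:6]/[CH:7]=[CH:8]\[C:5](=[C:2]=O)C(=O)OCC`, is one open-chain molecule. Its ketene unit runs from the oxygen through C2 to C5, and a chain of four carbons leaves C5 and ends at C3. That chain has two carbon-carbon double bonds: C8-C7, drawn cis, with C5 and C6 on the same side, and C6-C3, drawn trans, with C7 and the methyl group on opposite sides. The right side, `CCOC(=O)[C:5]1=[CH:8][CH:7]=[CH:6][C@@H:3](C)[C:2]1=O`, is a six-membered ring ketone. The one new bond is C2-C3, which forms between the ketene carbon and the end of the chain and closes the ring. No bond is lost outright. C2-C5 drops to a single bond, which leaves C2 as the ketone carbon. C5-C8 rises to a double bond, and C8-C7 drops to a single bond. C7-C6 rises to a double bond, and C6-C3 drops to a single bond. C3 becomes a stereocentre bearing the methyl group and a hydrogen, drawn as one of its two mirror forms. The ester group now stands on a ring alkene carbon, C5, directly beside the ketone carbon. Energies, geometries and harmonic frequencies alike come from B3LYP-D3(BJ)/def2-SVP, gas phase; throughout this class one molecule becomes another; for both reaction energies the reactant side's energy is taken off the product side's: a difference between the reactant and the product, each at its lowest located minimum; 298.15 K, every species an ideal gas at 1 atm. The electronic reaction energy of this step, -17.6 kcal/mol, becomes -13.8 kcal/mol in free energy: the correction amounts to +3.8 kcal/mol. The correction splits into +0.7 kcal/mol from zero-point energy and thermal enthalpy and +3.1 kcal/mol from the entropy term. Class aside, over 14,077 computed steps in which one molecule becomes another, none larger than 26 non-hydrogen atoms, the correction has a median of 0.0 kcal/mol, and four in five lie between -1.7 kcal/mol and +2.8 kcal/mol; for a step whose class is not counted, that gives: the electronic reaction energy as it stands, margin 2.8 kcal/mol. In this class by itself 127 steps are counted: a median correction of +3.4 kcal/mol, with four in five from +2.6 kcal/mol to +4.3 kcal/mol; this step lies inside that range. The finer rule puts the reaction energy in free energy of a further step of the class at its electronic reaction energy plus 3.4 kcal/mol, margin 0.9 kcal/mol (how far that range reaches from its median); it is the correction's spread that the margin measures: how accurate the reaction energy is at this level is another matter. On this step the coarser rule adds nothing: -17.6 kcal/mol against -13.8 kcal/mol computed, 3.8 kcal/mol apart, outside the coarser rule's margin of 2.8 kcal/mol. With the class known, -17.6 kcal/mol plus 3.4 kcal/mol comes to -14.2 kcal/mol, which leaves 0.4 kcal/mol to the computed -13.8 kcal/mol, inside the class's margin of 0.9 kcal/mol; the nearer estimate is the class's.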